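The groups at the reacting atoms can be read from the drawing of the step, `C[C:9](=[O:7])[C:8](C)(O)[O:6]O>>C[C:9]1([O:6]O)[O:7][C:8]1(C)O`: C9 is a ketone carbon, doubly bonded to O7 and bearing a methyl group, and next to it stands C8, a saturated carbon bearing a methyl group, a hydroxyl group and a hydroperoxy group attached through O6. The steps classed with this one are steps that start from one molecule, taken from two public data sets and computed anew; they share one pattern of bonds with it: two carbon-oxygen bonds form, a carbon-oxygen bond breaks and a carbon-oxygen double bond becomes a single bond. The class takes in which changing bonds share an atom and leaves out all else in a structure; in size the members go up to 10 non-hydrogen atoms. The reactant, `C[C:9](=[O:7])[C:8](C)(O)[O:6]O`, is a chain of four carbons with a methyl group at each end, and C8 and C9 are its two inner carbons. O6 is the hydroperoxy oxygen bonded to carbon, and O7 is the ketone oxygen. Four bonds change, all among these four atoms. On the side of O6, C8-O6 breaks and C9-O6 forms. On the side of O7, C9-O7 drops to a single bond and C8-O7 forms. At the saddle point the reacting atoms form a ring of four atoms. The product, `C[C:8]1(O)[O:7][C:9]1(C)[O:6]O`, is an isomer of the reactant with a new ring of three atoms, in which O7 bridges C8 and C9. C9 now bears the hydroperoxy group through O6 as well as its methyl group, and C8 bears its methyl and hydroxyl groups. Gas phase, electronic energies, barriers from the minimum at the reactant end of the path; the geometries come from B3LYP-D3(BJ)/def2-SVP. -0.1 kcal/mol: by so much this step's barrier moves from B3LYP/def2-SVP, 44.4 kcal/mol, to B3LYP-D3(BJ)/def2-SVP, 44.3 kcal/mol. The 72 steps of its class computed alike show -0.2 kcal/mol in the median for that change, eight of ten between -0.8 kcal/mol and +0.4 kcal/mol: this step lies inside that span. The class's median move is small, -0.2 kcal/mol, so it is the allowance that counts; for a next step computed alike expect the barrier at B3LYP-D3(BJ)/def2-SVP within 0.6 kcal/mol of its barrier at B3LYP/def2-SVP plus the class's median: it held in eight of ten or more of these steps. Taken as it is, this step's barrier at B3LYP/def2-SVP misses the one at B3LYP-D3(BJ)/def2-SVP by 0.1 kcal/mol; the sum with the median, 44.2 kcal/mol, is 0.1 kcal/mol off, within the allowance. This step is one of the 72 steps counted.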